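How high a barrier stands between an aryl radical and the ring it can close onto its own side chain? Here is the step as drawn: `[CH:2](CN(c1[c:7]cc(Cn2c3nc(C(F)(F)F)nc(N(C)C)c3nc2)cc1)C=O)=[CH2:4]>>c1c(ccc2[c:7]1[CH2:4][CH:2]CN2C=O)Cn1cnc2c1nc(C(F)(F)F)nc2N(C)C`. The drawing shows an attack of an aryl radical on an allyl group that makes a six-membered ring.

Read the left side with me. C7 is the radical carbon of the benzene ring. Beside it stands the ring carbon that bears the nitrogen, and that nitrogen carries a formyl group and the allyl group. C2 is the internal alkene carbon, and C4 is the terminal methylene. Para to the nitrogen, a methylene links the benzene ring to the fused ring system with its dimethylamino and trifluoromethyl groups.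

Which bond has to form? C4-C7, and the drawing shows no bond breaking. What about the alkene? C4-C2 becomes single, and the right side draws the radical on C2.

So how far apart are C4 and C7 at the saddle, and how long is C4-C2 there? The computation finds a C4-C7 length of 2.32 Å in the transition state, with C4-C2 of length 1.35 Å in the transition structure. For comparison, the reactant has C4-C2 measuring 1.32 Å at the reactant end. The optimised product has a C4-C2 separation of 1.49 Å at the end of the path, beside a C4-C7 length of 1.51 Å at the end of the path.

Now for the energies. For these, the measure is gas-phase free energy (Grimme's treatment of low modes, at 298 K and 1 atm), from the reactant-side minimum. The neural network potential OrbMol v2 supplied both energies and geometries. How high is the climb, then? It comes out as a 5.8 kcal/mol barrier. And where does the step finish? Closing the ring comes with a -37.8 kcal/mol reaction energy from start to end of the path. A single starting conformer underlies the barrier. The potential was trained to match ωB97M-V in def2-TZVPD.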